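In `Clc1ccccc1[N:4]=[N+:8]=[N-:6].c1coc([C:3]#[CH:1])c1>>Clc1ccccc1-[n:4]1[n:8][n:6][cH:1][c:3]1-c1ccco1`, the azide carries a 2-chlorophenyl ring bonded directly to N4, and the alkyne `[CH:1]#[C:3]c1ccco1` carries a furan ring on C3 and hydrogen on C1. Chlorine sits on the ring carbon next to the one bonded to N4. The second member, `CS(=O)(=O)[N:4]=[N+:8]=[N-:6].c1coc([C:3]#[CH:1])c1>>CS(=O)(=O)[n:4]1[n:8][n:6][cH:1][c:3]1-c1ccco1`, has the same alkyne, and its azide carries a methylsulfonyl group on N4 in place of the ring, with sulfur as the atom bonded to N4. Two bonds form, N4-C3 and N6-C1. Each product holds a ring of five atoms, three of them nitrogen. The changed group therefore stands on an atom that gains a bond.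

From these structures the forecaster reasoned that the methylsulfonyl group would pull density out of the azide and lower its empty orbital. It expected N6 to become a much better partner for C1. The furan ring was expected to feed density into the triple bond, and the forecaster thought the filled orbital of the alkyne would then meet the empty orbital of the azide more strongly. The forecaster judged the 2-chlorophenyl ring a weaker acceptor that would leave the azide less activated. The forecaster expected the methylsulfonyl member to have the lower barrier, and it also guessed the size of the gap.

Energies are given in electronic energy at ωB97M-V/def2-TZVP//B3LYP-D3(BJ)/def2-SVP in the gas phase and a barrier is counted from the separated molecules, unless something else is named. The blind forecast that the methylsulfonyl member would have the lower barrier does not hold: the barrier in electronic energy above the separated molecules at ωB97M-V/def2-TZVP//B3LYP-D3(BJ)/def2-SVP in the gas phase for the methylsulfonyl member, 19.5 kcal/mol, is higher than that for the 2-chlorophenyl member, 16.8 kcal/mol. As for the size of the separation, the blind forecast of 4.0 kcal/mol for the gap by which the methylsulfonyl member would lie below the other, both barriers taken in electronic energy above the separated molecules at ωB97M-V/def2-TZVP//B3LYP-D3(BJ)/def2-SVP in the gas phase, came out 6.7 kcal/mol too large. Between the two members, the barrier in electronic energy above the separated molecules at ωB97M-V/def2-TZVP//B3LYP-D3(BJ)/def2-SVP in the gas phase of the 2-chlorophenyl member lies 2.7 kcal/mol below that of the methylsulfonyl member.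

The group stands on N4. The bond to ask about next is N4-C3, with N6-C1 beside it. How long are these two forming bonds at each saddle point? With the ring on N4, N4-C3 at the transition state of the 2-chlorophenyl member, 2.30 Å, is longer than N6-C1, 2.04 Å. With the methylsulfonyl group on N4, N6-C1 at the transition state of the methylsulfonyl member, 2.05 Å, is shorter than N4-C3, 2.32 Å. The progress of the forming bonds and their evenness remain to be compared. Bond orders are Wiberg bond orders in the IAO basis, at B3LYP-D3(BJ)/def2-SVP. Across the pair, the two members are about the same in the N4-C3 distance, the N6-C1 distance, the mean share of their change in bond order that the two forming bonds have made and the synchronicity, all at the transition state. On the position of the saddle point along the path, the transition state is early in both members.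

The step ends at the ring of each product, and there the reaction energy in electronic energy between the separate, relaxed molecules of the two sides at ωB97M-V/def2-TZVP//B3LYP-D3(BJ)/def2-SVP in the gas phase for the 2-chlorophenyl member, -74.4 kcal/mol, is lower than that for the methylsulfonyl member, -64.6 kcal/mol. A last comparison takes up the barriers once more: the barrier in electronic energy above the separated molecules at B3LYP-D3(BJ)/def2-SVP in the gas phase for the methylsulfonyl member, 11.9 kcal/mol, and that for the 2-chlorophenyl member, 11.2 kcal/mol, are about the same.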